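Reading the drawing first: `[CH2:4]=[N+:7]=[N-:3].CCC[C:2]1=[CH:6]CCC1>>CCC[C@@:2]12CCC[C@@H:6]1[N:3]=[N:7][CH2:4]2`. On the small partner, C4 is the methylene end, N7 is the middle nitrogen and N3 is the terminal nitrogen. On the alkene, C2 carries the propyl group and one ring carbon, while C6 carries a hydrogen and one ring carbon. That ring has five members. C4-C2 forms and N3-C6 forms. C2-C6 drops to a single bond, and C4-N7 drops to a single bond. C2 ends up with four carbon neighbours, and a new five-membered ring holds C2, C6, N3, N7 and C4, fused to the old one at C2-C6.

As drawn, from left to right, this step is a 1,3-dipolar cycloaddition of a diazo compound to an alkene.

The forecaster reasoned that the alkene carried no acceptor group to ease the step. It expected the three carbon substituents on the double bond to push the barrier up. A concerted path should keep the climb from being prohibitive. For the reaction energy the forecaster reasoned that two new sigma bonds would make the step strongly exothermic. It expected the fused rings and the new quaternary centre to trim that exothermicity.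

Now the energies. For all that follows, the level is ωB97M-V/def2-TZVP//B3LYP-D3(BJ)/def2-SVP in the gas phase, the energies are given in electronic energy and a barrier is counted from the separated molecules, unless something else is named. The step has a barrier that comes to 18.7 kcal/mol in electronic energy above the separated molecules at ωB97M-V/def2-TZVP//B3LYP-D3(BJ)/def2-SVP in the gas phase. The blind forecast of 18.0 kcal/mol for the barrier in electronic energy above the separated molecules at ωB97M-V/def2-TZVP//B3LYP-D3(BJ)/def2-SVP in the gas phase was 0.7 kcal/mol too low, which counts as a hit.

The two partners also form a complex on the way in, and that minimum is a second starting point. From there the step has a barrier that comes to 21.9 kcal/mol in electronic energy above the complex of the two partners at ωB97M-V/def2-TZVP//B3LYP-D3(BJ)/def2-SVP in the gas phase. Counted from the complex of the two partners the barrier in electronic energy at B3LYP-D3(BJ)/def2-SVP in the gas phase is 4.2 kcal/mol higher than counted from the separated molecules. The depth of the complex is no sharp number here: in a double-zeta basis close partners borrow each other's basis functions, and that lowers both the complex and the transition state by a few kcal/mol against the separated molecules.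

Next question: what happens when only the level changes and the structures stay put?

Keeping the structures of the saddle point and of the minima on both sides as B3LYP-D3(BJ)/def2-SVP gave them, the barrier in electronic energy above the separated molecules in the gas phase is 15.0 kcal/mol at B3LYP-D3(BJ)/def2-SVP, 13.4 kcal/mol at B3LYP-D3(BJ)/6-31G(d), 16.3 kcal/mol at M06-2X/6-31G(d) and 18.7 kcal/mol at ωB97M-V/def2-TZVP. Two of those values also come as shifts. With B3LYP-D3(BJ)/def2-SVP as the reference, B3LYP-D3(BJ)/6-31G(d)//B3LYP-D3(BJ)/def2-SVP gives a barrier, counted from the separated molecules, that is 1.6 kcal/mol lower, in electronic energy in the gas phase. With B3LYP-D3(BJ)/def2-SVP as the reference, M06-2X/6-31G(d)//B3LYP-D3(BJ)/def2-SVP gives a barrier, counted from the separated molecules, that is 1.3 kcal/mol higher, in electronic energy in the gas phase.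

Last among the settings comes the medium, with two solvents and two continuum models each. For the first solvent, the barrier, counted from the separated molecules, moves by 0.7 kcal/mol on the way from the gas phase into a conductor-like polarizable continuum model of acetonitrile, at B3LYP-D3(BJ)/def2-SVP, in electronic energy: the two values count as about the same, and the barrier, counted from the separated molecules, moves by 0.1 kcal/mol on the way from the gas phase into the SMD (solvation model based on density) continuum model of acetonitrile, at B3LYP-D3(BJ)/def2-SVP, in electronic energy: the two values count as about the same. For the second solvent, the barrier, counted from the separated molecules, moves by 0.4 kcal/mol on the way from the gas phase into a conductor-like polarizable continuum model of toluene, at B3LYP-D3(BJ)/def2-SVP, in electronic energy: the two values count as about the same, and the barrier, counted from the separated molecules, moves by 0.2 kcal/mol on the way from the gas phase into the SMD (solvation model based on density) continuum model of toluene, at B3LYP-D3(BJ)/def2-SVP, in electronic energy: the two values count as about the same.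

Now where the step leads. The path closes with a -35.5 kcal/mol reaction energy in electronic energy between the minima at the two ends of the path at ωB97M-V/def2-TZVP//B3LYP-D3(BJ)/def2-SVP in the gas phase. The same path also has a -28.6 kcal/mol reaction energy in electronic energy between the minima at the two ends of the path at B3LYP-D3(BJ)/def2-SVP in the gas phase. The calculation adds a -39.6 kcal/mol reaction energy in electronic energy between the separate, relaxed molecules of the two sides at ωB97M-V/def2-TZVP//B3LYP-D3(BJ)/def2-SVP in the gas phase. The blind forecast of -32.0 kcal/mol for the reaction energy in electronic energy between the separate, relaxed molecules of the two sides at ωB97M-V/def2-TZVP//B3LYP-D3(BJ)/def2-SVP in the gas phase was 7.6 kcal/mol too high.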